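A: Start with the ring as drawn, `C[n:7]1n[cH:4][o:2][c:6]1=O`. It has five members. N7 carries a methyl group and is bonded to the carbonyl carbon C6. C6 is bonded to the ring oxygen O2, and O2 to C4, which bears a hydrogen. C4 is doubly bonded to the unlabelled nitrogen, and that nitrogen closes the ring back to N7.

B: And the products?

A: `C[N:7]1[CH:4]=N1` and `O=[C:6]=[O:2]`. N7-C4 forms across the ring, C4-O2 breaks and N7-C6 breaks. So N7, the unlabelled nitrogen and C4 end in a ring of three atoms, while C6, O2 and the exocyclic oxygen leave as carbon dioxide. The reacting atoms N7, C4, O2 and C6 make a ring of four atoms at the transition state.

B: What would one expect from the structures alone?

A: A forecaster who saw only the structures expected a very costly step. The forecaster reasoned that a good leaving fragment would be offset by the small product ring, which it thought would be electronically unfavourable. On the sequence, the forecaster judged that the bond from N7 to the carbonyl carbon should be the weakest link and should stretch at the start. The forecaster thought that the new bond across the ring would develop towards the end. The forecaster reasoned that the cost would pile up only at the end, so it expected a late transition state. It also expected two stages through one saddle, in which the carbonyl carbon would unhook and the small ring would then close.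

B: Then some conventions before we walk the path.

A: For the energies, barriers are counted from the minimum at the reactant end of the path; unless something else is named they are given in electronic energy, in the gas phase, at B3LYP-D3(BJ)/def2-SVP. For the bonds, charges are IAO charges and bond orders are Wiberg bond orders in the IAO basis.

B: Where do the three bonds stand at the top of the path?

A: Look at the distance across the ring from N7 to C4 and at the two bonds that hold the carbon dioxide unit: 17% into the stretch of the path in which the bonds change, the electronic energy at B3LYP-D3(BJ)/def2-SVP in the gas phase stands at 90.6 kcal/mol above the minimum at the reactant end of the path; N7-C4 is 1.69 Å long (bond order 0.52), C4-O2 is 1.55 Å long (0.70), N7-C6 is 1.42 Å long (0.96).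

B: Is that point the saddle?

A: Yes, the transition state lies at 17% of the stretch of the path in which the bonds change. The calculation gives a barrier of 90.6 kcal/mol in electronic energy above the minimum at the reactant end of the path at B3LYP-D3(BJ)/def2-SVP in the gas phase. Beside it the calculation gives a barrier of 86.5 kcal/mol in electronic energy above the minimum at the reactant end of the path at ωB97M-V/def2-TZVP//B3LYP-D3(BJ)/def2-SVP in the gas phase.

B: How does the forecast number compare?

A: On the height, the blind forecast of 65.0 kcal/mol for the barrier in electronic energy above the minimum at the reactant end of the path at B3LYP-D3(BJ)/def2-SVP in the gas phase came out 25.6 kcal/mol too low.

B: And on the place of the saddle?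

A: There, the blind forecast that the transition state would be late does not hold: judged by how far the bond changes have come, the transition state is early.

B: Which of the two bonds at N7 has moved at the saddle?

A: By the bond orders, N7-C4 is further along than N7-C6 at the transition state.

B: Now go past the saddle. What should I watch next?

A: Watch the bonds that still tie the carbon dioxide unit to the three remaining ring atoms, and check whether the three-membered ring is in place: 75% into the stretch of the path in which the bonds change, the electronic energy at B3LYP-D3(BJ)/def2-SVP in the gas phase stands at 66.2 kcal/mol above the minimum at the reactant end of the path; N7-C4 is 1.41 Å long (bond order 0.96), C4-O2 is 2.42 Å long (0.04), N7-C6 is 1.84 Å long (0.39).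

B: Can the two breaking bonds be put in order?

A: They can: along the path C4-O2 changes before N7-C6. The midpoint of the second one is given too: N7-C6 is half changed at 58% of the stretch of the path in which the bonds change.

B: What of the sequence that the forecaster proposed for the bonds at N7?

A: On the sequence, the blind forecast that N7-C6 would change before N7-C4 along the path does not hold: along the path N7-C4 changes before N7-C6.

B: And the shape of the path as a whole?

A: On that, the forecast that the path would run in two stages does not hold: the path has a single stage.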